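What can be trusted before any calculation is what the drawing shows, so start with the two molecules: the diazo compound `CC(=O)[CH:5]=[N+:6]=[N-:4]` and the alkyne `c1ccc(CC[C:9]#[CH:8])cc1`. C5 bears one hydrogen and an acetyl group. It is bonded to N6, which is bonded to the terminal nitrogen N4. In the alkyne, C8 is the terminal carbon and bears one hydrogen, while C9 bears a two-carbon chain ending in a phenyl ring. The reacting ends are unlike on both molecules: a carbon with a group on it against a bare nitrogen, and a carbon with a chain against a carbon with only a hydrogen.

The first thing to establish, then, is which end can meet which. Two pairings exist. In the path called substituted carbon at carbon, C5 bonds to C9 and N4 bonds to C8, as drawn in `CC(=O)[CH:5]=[N+:6]=[N-:4].c1ccc(CC[C:9]#[CH:8])cc1>>CC(=O)[C@@H:5]1[N:6]=[N:4][CH:8]=[C:9]1CCc1ccccc1`. Its product `CC(=O)[C@@H:5]1[N:6]=[N:4][CH:8]=[C:9]1CCc1ccccc1` has the chain-bearing carbon next to C5. In the path called substituted carbon at nitrogen, C5 bonds to C8 and N4 bonds to C9, as drawn in `CC(=O)[CH:5]=[N+:6]=[N-:4].c1ccc(CC[C:9]#[CH:8])cc1>>CC(=O)[C@H:5]1[N:6]=[N:4][C:9](CCc2ccccc2)=[CH:8]1`. Its product `CC(=O)[C@@H:5]1[CH:8]=[C:9](CCc2ccccc2)[N:4]=[N:6]1` has the chain-bearing carbon next to N4. Each product is a ring of five atoms: C5, N6, N4 and the two alkyne carbons. On either path C5-N6 drops to a single bond and C8-C9 drops from a triple to a double bond. What the drawing cannot say is how high each barrier stands.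

A forecast made from the structures alone deserves a hearing. The forecaster reasoned that C5 would be the nucleophilic end of the diazo unit. It reasoned that the empty orbital of the alkyne would lean toward the bare carbon C8. The forecaster argued that the best orbital match should join C5 to C8 and N4 to C9. Bonding C5 to the bare C8 should also keep the acetyl group and the phenethyl chain apart. The forecaster expected that the substituted carbon at nitrogen path would have the lower barrier.

The setting, unless another is named: electronic energy, ωB97M-V/def2-TZVP//B3LYP-D3(BJ)/def2-SVP, the gas phase, with a barrier measured from the separated molecules. The blind forecast that the substituted carbon at nitrogen path would have the lower barrier does not hold: the barrier in electronic energy above the separated molecules at ωB97M-V/def2-TZVP//B3LYP-D3(BJ)/def2-SVP in the gas phase on the substituted carbon at carbon path, 16.1 kcal/mol, and that on the substituted carbon at nitrogen path, 16.4 kcal/mol, are about the same.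

How wide is that gap, exactly? The barrier in electronic energy above the separated molecules at ωB97M-V/def2-TZVP//B3LYP-D3(BJ)/def2-SVP in the gas phase of the substituted carbon at nitrogen path and that of the substituted carbon at carbon path lie 0.3 kcal/mol apart, which counts as about the same. The substituted carbon at carbon path and the substituted carbon at nitrogen path lie too close to name a winner.

That leaves the transition states themselves to be examined. In both, the reacting atoms form a ring of five atoms, and the acetyl carbonyl group is s-trans to the reacting C5-N6 double bond. Bond orders are Wiberg bond orders in the IAO basis and charges are IAO charges, at B3LYP-D3(BJ)/def2-SVP.

How far has each new bond come? C5-C9 has covered 29% of the way to its product bond order at the transition state of the substituted carbon at carbon path, and N4-C8 has covered 29% of the way to its product bond order. At the transition state of the substituted carbon at carbon path, C5-C9 and N4-C8 are about equally far along. On the rival path, C5-C8 has covered 31% of the way to its product bond order at the transition state of the substituted carbon at nitrogen path, and N4-C9 has covered 25% of the way to its product bond order. The transition state is early in both paths.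

Does the acetyl-bearing carbon carry a different charge on the two paths? The charge on C5 at the transition state of the substituted carbon at carbon path, -0.17 e, and that at the transition state of the substituted carbon at nitrogen path, -0.16 e, are about the same. What about the other reacting atoms? At N4 the calculation has a charge of -0.06 e on N4 at the transition state of the substituted carbon at carbon path, set beside a charge of -0.08 e on N4 at the transition state of the substituted carbon at nitrogen path. The alkyne carbons come next. One transition state shows a charge of -0.25 e on C8 at the transition state of the substituted carbon at carbon path next to a charge of -0.04 e on C9. The other shows a charge of -0.24 e on C8 at the transition state of the substituted carbon at nitrogen path next to a charge of -0.05 e on C9.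

And the two ring products, how do they compare? The reaction energy in electronic energy between the separate, relaxed molecules of the two sides at ωB97M-V/def2-TZVP//B3LYP-D3(BJ)/def2-SVP in the gas phase on the substituted carbon at carbon path, -51.5 kcal/mol, and that on the substituted carbon at nitrogen path, -51.0 kcal/mol, are about the same.

One check remains: what does the level used for the geometries give for the same two barriers? The barrier in electronic energy above the separated molecules at B3LYP-D3(BJ)/def2-SVP in the gas phase on the substituted carbon at carbon path, 11.2 kcal/mol, is lower than that on the substituted carbon at nitrogen path, 12.7 kcal/mol.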